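What does it take for the step `FC(F)[CH2:9][OH:5].N#Cc1ccc([C:6](C(F)(F)F)=[O:7])cc1>>FC(F)[CH:9]=[O:5].N#Cc1ccc([C@H:6](C(F)(F)F)[OH:7])cc1` to go, and what does its transition state look like?

The forecaster pictured a single concerted move on seeing the structures: H9 would travel as a hydride from C9 to C6, and H5 would travel as a proton from O5 to O7. As drawn, from left to right, this step is an uncatalysed transfer of two hydrogens from an alcohol to a carbonyl group. Partner A is `[OH:5][CH2:9]C(F)F`, which bears H9, H5, O5 and C9, and partner B is `N#Cc1ccc([C:6](=[O:7])C(F)(F)F)cc1`, which bears C6 and O7.

Let us read the drawing slowly. H9-C9 and O5-H5 break on partner A, and H9-C6 and H5-O7 form on partner B. C9-O5 rises to a double bond, and C6-O7 drops to a single bond. C6 carries a trifluoromethyl group and an aryl ring with a cyano group in the para position. C9 carries a difluoromethyl group.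

Now follow what one would expect from these structures. The forecaster reasoned that the transfer should be intrinsically costly because no catalyst or metal would hold the two oxygens together. The forecaster expected the two groups on C6 to make that carbon very electrophilic, and it expected this to lower the barrier relative to a plain ketone. The fluorines near C9 should make H9 a poorer hydride, and they should also make the hydroxyl proton more acidic, which would help the proton's part of the move. The forecaster judged that the activated C6 would outweigh the poorer hydride. It concluded that the barrier would sit somewhat below that of a plain alcohol with a plain ketone. The forecaster judged the step to be near neutral in energy, and it reasoned that such a step should have a central transition state. It expected H9 to stand roughly midway between C9 and C6 with H9-C9 clearly stretched, and it expected the proton to be slightly further on with H5-O7 already short.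

Now we turn to the calculation and take one question at a time. Energies are given in electronic energy at ωB97M-V/def2-TZVP//B3LYP-D3(BJ)/def2-SVP in the gas phase and a barrier is counted from the complex of the two partners, unless something else is named. How high is the climb, then? The calculation gives a barrier of 38.5 kcal/mol at ωB97M-V/def2-TZVP//B3LYP-D3(BJ)/def2-SVP in the gas phase, in electronic energy, above the complex of the two partners. The blind forecast of 32.0 kcal/mol for the barrier in electronic energy above the complex of the two partners at ωB97M-V/def2-TZVP//B3LYP-D3(BJ)/def2-SVP in the gas phase turned out 6.5 kcal/mol too low. The step as a whole comes with a 6.0 kcal/mol reaction energy at ωB97M-V/def2-TZVP//B3LYP-D3(BJ)/def2-SVP in the gas phase, in electronic energy, between the minima at the two ends of the path. At this level and between these minima, the step is more uphill than the forecaster's guess of near neutral.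

Next we look at the saddle point itself. The optimised structure has a single imaginary frequency of 1437i cm-1, and the path has a single stage.

Now the bonds, one at a time. On the O7 side of H5, the path ends with H5-O7 measuring 0.97 Å at the product end of the path, and the saddle point has H5-O7 measuring 1.16 Å at the transition state. The forecast of 1.15 Å for H5-O7 turned out 0.01 Å too short, which counts as a hit. Turn now to H9 on the side it leaves. At C9 the path opens with H9-C9 measuring 1.11 Å at the reactant end of the path, and the saddle point has H9-C9 measuring 1.33 Å at the transition state. The forecast of 1.35 Å for H9-C9 turned out 0.02 Å too long, which counts as a hit. Beside these two, the saddle point has H9-C6 measuring 1.35 Å and O5-H5 measuring 1.22 Å.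

For how far each bond has come, we need a second measure. Here bond orders are Wiberg bond orders in the IAO basis and charges are IAO charges, at B3LYP-D3(BJ)/def2-SVP. The bond order of H9-C6 at the transition state, 0.44, and that of H5-O7, 0.47, are about the same. The bond order of O5-H5 at the transition state, 0.40, is smaller than that of H9-C9, 0.46. The two carbon-oxygen bonds stand at a bond order of 1.34 for C9-O5 at the transition state and a bond order of 1.29 for C6-O7. Between the two molecules, partner A has given up 0.21 e of charge at the transition state, and partner B has taken up 0.21 e of charge at the transition state.

Now set each bond against its own full change. H9-C6 has covered 48% of the way to its product bond order at the transition state, and H9-C9 has covered 50% of the way to its product bond order. At the transition state, H9-C9 and H9-C6 are about equally far along. On the side of H5, H5-O7 has covered 55% of the way to its product bond order at the transition state, and O5-H5 has covered 54% of the way to its product bond order. At the transition state, H5-O7 and O5-H5 are about equally far along. On average the four forming and breaking bonds stand at 52% of their change in bond order at the transition state. The optimised structure has a synchronicity of 0.97 at the transition state. As to where the saddle point stands on the path, the blind forecast that the transition state would be central holds: the transition state is central.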